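The forecaster saw the drawn structures, the bonds that change, the level, the medium and the question, and it saw no number of the calculation. The reaction as drawn is `CC(C)/[CH:3]=[S+:4]/[O-:1].O=[N+]([O-])c1cccc([C:8]#[CH:9])c1>>CC(C)[C@@H:3]1[S:4][O:1][CH:9]=[C:8]1c1cccc([N+](=O)[O-])c1`. As drawn, from left to right, this step is a 1,3-dipolar cycloaddition of a sulfine (a thiocarbonyl oxide) to an alkyne. Partner A is `CC(C)/[CH:3]=[S+:4]/[O-:1]`, which bears O1, C3 and S4, and partner B is `[CH:9]#[C:8]c1cccc([N+](=O)[O-])c1`, which bears C8 and C9. In the first structure C3 carries the isopropyl group and a hydrogen and is double-bonded to S4, S4 bears a formal positive charge, and O1 on S4 bears a formal negative charge. In the second structure C8 carries the aryl ring with its nitro group, and C9 is the terminal carbon of the triple bond. Two bonds form, C3-C8 and O1-C9. They close a five-membered ring made of C3, S4, O1, C9 and C8. The C3-S4 double bond drops to a single bond, and the C8-C9 triple bond becomes the double bond of the ring.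

The forecaster reasoned that the nitro group would lower the empty orbital of the alkyne. It reasoned that C3 should attack C8, where that orbital would be spread over the conjugated system, mistaking C8 for the electrophilic end, which in this alkyne is the terminal C9. The forecaster thought the oxygen end the poorer nucleophile, probably wrongly, since oxygen is usually the nucleophilic end of a sulfine, and on these premises it expected a transition state with the C3-C8 bond well advanced and the O1-C9 bond still long. The forecaster concluded that the transition state would be central because the alkyne would have to bend and the carbon-carbon bond would lead. It expected the barrier above the complex to carry two costs: a poorly matched frontier orbital of the sulfine and the bending of the alkyne.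

Now to the optimised saddle point, which has a C3-C8 distance of 2.40 Å at the transition state. The forecast of 2.25 Å for C3-C8 came out 0.15 Å too short, which counts as a hit. For the second new bond the same structure has an O1-C9 distance of 1.94 Å. The forecast of 2.45 Å for O1-C9 came out 0.51 Å too long. The closed ring has a C3-C8 distance of 1.52 Å at the product end of the path and an O1-C9 distance of 1.34 Å.

How far have the bonds come at the saddle point? In what follows, by bond order is meant the Wiberg bond order in the IAO basis, by charge the IAO charge, at B3LYP-D3(BJ)/def2-SVP. The two new bonds carry a C3-C8 bond order of 0.26 at the transition state and an O1-C9 bond order of 0.41. Within the old framework the calculation finds a C3-S4 bond order of 1.39, a C8-C9 bond order of 2.40 and an S4-O1 bond order of 1.10. Along the path the bonds change in one stage. C3-C8 has made 26% of its change in bond order at the transition state, and O1-C9 has made 36% of its change in bond order. The blind forecast that the carbon-carbon bond would lead does not hold: O1-C9 is ahead. On average the two forming bonds stand at 31% of their change in bond order, and the structure has a synchronicity of 0.84 at the transition state. As to the look of the saddle point, the blind forecast that the transition state would be central does not hold: this is an early transition state.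

The charges come next. On the carbon end of partner A the calculation sets a charge of -0.37 e on C3 at the reactant end of the path beside a charge of -0.26 e on C3 at the transition state. On its oxygen end stand a charge of -0.79 e on O1 at the reactant end of the path and a charge of -0.65 e on O1 at the transition state. Between the partners, partner A has given up 0.05 e of charge at the transition state, and partner B has taken up 0.05 e of charge at the transition state.

What remains is the energy, and here barriers are counted from the complex of the two partners; unless something else is named they are given in electronic energy, in the gas phase, at ωB97M-V/def2-TZVP//B3LYP-D3(BJ)/def2-SVP. Bending the first molecule takes 11.4 kcal/mol of electronic energy to distort partner A into its transition-state shape at B3LYP-D3(BJ)/def2-SVP in the gas phase. The second molecule takes 9.9 kcal/mol of electronic energy to distort partner B into its transition-state shape at B3LYP-D3(BJ)/def2-SVP in the gas phase. Against these costs stands an electronic interaction energy of -12.4 kcal/mol between the two distorted partners at the transition state at B3LYP-D3(BJ)/def2-SVP in the gas phase. The 11.4 kcal/mol of electronic energy to distort partner A, the 9.9 kcal/mol of electronic energy to distort partner B and the electronic interaction energy of -12.4 kcal/mol between them add up to the barrier of 8.9 kcal/mol in electronic energy above the separated molecules at B3LYP-D3(BJ)/def2-SVP in the gas phase. The complete step has a -48.0 kcal/mol reaction energy in electronic energy between the minima at the two ends of the path at ωB97M-V/def2-TZVP//B3LYP-D3(BJ)/def2-SVP in the gas phase. For the climb itself the calculation gives a barrier in electronic energy above the complex of the two partners at ωB97M-V/def2-TZVP//B3LYP-D3(BJ)/def2-SVP in the gas phase that comes to 25.9 kcal/mol. The blind forecast of 19.0 kcal/mol for the barrier in electronic energy above the complex of the two partners at ωB97M-V/def2-TZVP//B3LYP-D3(BJ)/def2-SVP in the gas phase came out 6.9 kcal/mol too low.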